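`C=CC[N+:5](=[CH2:1])[O-:3].C[C:6]#[CH:8]>>C=CC[N:5]1[CH2:1][CH:8]=[C:6](C)[O:3]1`

`C=CC[N+:5](=[CH2:1])[O-:3].c1ccc([C:6]#[CH:8])nc1>>C=CC[N:5]1[CH2:1][CH:8]=[C:6](c2ccccn2)[O:3]1`

One class holds both reactions shown: taken from left to right as drawn, either one is a 1,3-dipolar cycloaddition of a nitrone to an alkyne.

The single change between the two structures is the group on C6: the methyl member has a methyl group there, the 2-pyridyl member a 2-pyridyl group. On the left-hand side of each reaction stand two separate molecules. One is the same nitrone in both members: N5 carries an allyl group, a double bond to the methylene carbon C1 and a single bond to O3, with a formal plus charge on N5 and a formal minus charge on O3. The other is a terminal alkyne, with C6 triple-bonded to C8 and a hydrogen on C8. On the right-hand side stands one molecule, with a five-membered ring of N5, C1, C8, C6 and O3. Two bonds are new: C1-C8 and O3-C6. No bond is gone outright. C1-N5 drops to a single bond, C8-C6 drops to a double bond, and the formal charges on N5 and O3 are gone. The changed group sits directly on C6, an atom whose bonds change: on the left on the alkyne carbon, on the right on the ring carbon bonded to O3. In the 2-pyridyl member it is joined through the ring carbon next to the pyridine nitrogen.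

The same structures, those optimised in the gas phase, are used in both media; only the medium changes; the reaction energies stay electronic and at B3LYP-D3(BJ)/def2-SVP; one definition serves both members: right-hand side less left-hand side, taken between the separate, relaxed molecules of the two sides; which member has the lower, that is the more negative, reaction energy is said only for differences above 1.0 kcal/mol.

Taken in the gas phase, the reaction energy is -51.6 kcal/mol in the methyl member's case and -55.5 kcal/mol in the 2-pyridyl member's; the difference comes to 3.9 kcal/mol, and the lower value belongs to the 2-pyridyl member.

For the reaction energy in a conductor-like polarizable continuum model of acetonitrile the calculation returns -46.1 kcal/mol for the methyl member and -49.4 kcal/mol for the 2-pyridyl member, so that the 2-pyridyl member lies 3.3 kcal/mol lower.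

Run the 2-pyridyl member's reaction forwards and the methyl member's backwards, on paper: the energy of that exchange is the 2-pyridyl member's reaction energy less the methyl member's.

The step from the gas phase to the conductor-like model of acetonitrile changes the reaction energy of the methyl member by +5.5 kcal/mol and that of the 2-pyridyl member by +6.1 kcal/mol; the difference was -3.9 kcal/mol and becomes -3.3 kcal/mol: a change of 0.6 kcal/mol.

In this class, where 301 pairs of 307 reactions are counted, 0.4 kcal/mol is the median size of a difference's change, 5.4 kcal/mol that of a reaction energy's shift; in eight pairs out of ten the change is 1.0 kcal/mol or less; for the 193 pairs that can be ranked in the gas phase, the ranking in the conductor-like model of acetonitrile is the same in 174, reversed in none and too close to call in 19; this pair is part of that count.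

If a further pair from the class is to be judged, estimate the difference in the conductor-like model of acetonitrile by the one in the gas phase; eight times out of ten the two lie within 1.0 kcal/mol; the lower member stays the lower in 174 of 193 pairs that can be ranked; one reaction energy alone shifts by 5.4 kcal/mol in the median, at least double the 0.4 kcal/mol of a difference; the accuracy of the continuum model is not what these counts test.

This pair: a change of 0.6 kcal/mol in the difference, within the 1.0 kcal/mol that covers eight pairs in ten; the 2-pyridyl member stays the lower member, in the gas phase and in the conductor-like model of acetonitrile.

How often such an estimate holds was counted on some computed cases of the class; for further cases it may hold less often.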